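I read the groups first. In `COC(=O)C[c:3]1[n:6][n:9][cH:10][n:8][n:2]1`, C3 carries a methylene that bears the methyl ester, and C10 carries a hydrogen. In `C[C:1]#[CH:4]`, C1 carries a methyl group and C4 carries a hydrogen. The whole step is `COC(=O)C[c:3]1[n:6][n:9][cH:10][n:8][n:2]1.C[C:1]#[CH:4]>>COC(=O)C[C@@:3]12[N:6]=[N:9][C@@H:10]([N:8]=[N:2]1)[C:1](C)=[CH:4]2`. Two bonds form: C3-C4 and C10-C1. C3-N2, C3-N6, N8-C10 and N9-C10 drop to single bonds. N2-N8 and N6-N9 rise to double bonds. C4-C1 drops to a double bond.

As drawn, from left to right, this step is a Diels-Alder reaction of an azine with an alkyne.

How high should the climb be? The forecaster reasoned that the methylene would insulate the ester from the ring. It thought the ester would lower the ring's frontier orbitals only mildly. The forecaster thought the methyl group on C1 would raise the alkyne's donor orbital and help the pairing. It reasoned that alkynes would be poorer partners than alkenes. The forecaster inferred a barrier from these points.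

And where should the step end? The forecaster reasoned that two new sigma bonds would pay for the lost alkyne pi bond and the lost stabilisation of the ring. It expected the adduct to lie downhill of the reactants. It also expected the bicyclic frame and the two retained azo bridges to hold that gain back.

I commit to those questions and turn to the calculation. What follows is electronic energy at ωB97M-V/def2-TZVP on geometries from B3LYP-D3(BJ)/def2-SVP in the gas phase, with each barrier counted from the separated molecules, wherever nothing else is named. The calculation gives a 16.5 kcal/mol barrier at ωB97M-V/def2-TZVP//B3LYP-D3(BJ)/def2-SVP in the gas phase, in electronic energy, above the separated molecules. The blind forecast of 21.0 kcal/mol for the barrier in electronic energy above the separated molecules at ωB97M-V/def2-TZVP//B3LYP-D3(BJ)/def2-SVP in the gas phase proved 4.5 kcal/mol too high.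

I keep the same saddle point and change the level. Keeping the structures of the saddle point and of the minima on both sides as B3LYP-D3(BJ)/def2-SVP gave them, the barrier in electronic energy above the separated molecules in the gas phase is 11.5 kcal/mol at B3LYP-D3(BJ)/def2-SVP, 9.8 kcal/mol at B3LYP-D3(BJ)/6-31G(d), 12.4 kcal/mol at M06-2X/6-31G(d), 8.5 kcal/mol at PBE0-D3(BJ)/def2-SVP and 16.5 kcal/mol at ωB97M-V/def2-TZVP. Now I take each level in turn against the one that made the geometries. Set against B3LYP-D3(BJ)/def2-SVP, B3LYP-D3(BJ)/6-31G(d)//B3LYP-D3(BJ)/def2-SVP lowers the barrier, counted from the separated molecules, by 1.7 kcal/mol; both barriers are in electronic energy in the gas phase. Set against B3LYP-D3(BJ)/def2-SVP, M06-2X/6-31G(d)//B3LYP-D3(BJ)/def2-SVP moves the barrier, counted from the separated molecules, by 0.9 kcal/mol: the two values count as about the same; both barriers are in electronic energy in the gas phase. Set against B3LYP-D3(BJ)/def2-SVP, PBE0-D3(BJ)/def2-SVP//B3LYP-D3(BJ)/def2-SVP lowers the barrier, counted from the separated molecules, by 3.0 kcal/mol; both barriers are in electronic energy in the gas phase.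

The solvents come last. At B3LYP-D3(BJ)/def2-SVP, in electronic energy, a conductor-like polarizable continuum model of acetonitrile in place of the gas phase raises the barrier, counted from the separated molecules, by 1.6 kcal/mol. At B3LYP-D3(BJ)/def2-SVP, in electronic energy, the SMD (solvation model based on density) continuum model of acetonitrile in place of the gas phase raises the barrier, counted from the separated molecules, by 3.4 kcal/mol. I take the next pair. At B3LYP-D3(BJ)/def2-SVP, in electronic energy, a conductor-like polarizable continuum model of toluene in place of the gas phase moves the barrier, counted from the separated molecules, by 1.0 kcal/mol: the two values count as about the same. At B3LYP-D3(BJ)/def2-SVP, in electronic energy, the SMD (solvation model based on density) continuum model of toluene in place of the gas phase raises the barrier, counted from the separated molecules, by 3.4 kcal/mol.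

That closes the barrier, so I go to where the step leads. The path has a reaction energy of -35.0 kcal/mol at ωB97M-V/def2-TZVP//B3LYP-D3(BJ)/def2-SVP in the gas phase, in electronic energy, between the minima at the two ends of the path. The path also has a reaction energy of -32.9 kcal/mol at B3LYP-D3(BJ)/def2-SVP in the gas phase, in electronic energy, between the minima at the two ends of the path. The step has a reaction energy of -39.8 kcal/mol at ωB97M-V/def2-TZVP//B3LYP-D3(BJ)/def2-SVP in the gas phase, in electronic energy, between the separate, relaxed molecules of the two sides. The blind forecast of -14.0 kcal/mol for the reaction energy in electronic energy between the separate, relaxed molecules of the two sides at ωB97M-V/def2-TZVP//B3LYP-D3(BJ)/def2-SVP in the gas phase proved 25.8 kcal/mol too high.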